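Which bonds change in the step `c1cc([C:8]2=[CH:6][C:7](=[O:10])[C:2](=[O:5])[O:9]2)ccc1C1OCCO1>>c1cc([C:8]([CH:6]=[C:7]=[O:10])=[O:9])ccc1C1OCCO1.[C-:2]#[O+:5]`, and how far does its barrier depend on the kind of calculation?

The step drawn here, read from left to right, is a loss of carbon monoxide from a furan-2,3-dione to an alpha-oxoketene.

The bonds to be broken are O9-C2 and C2-C7; no bond forms between atoms that are unbonded in the reactant. Both broken bonds end at C2, the carbon that carries O5, so this carbon is cut out of the ring with its oxygen. The reactant holds a five-membered ring of O9, C2, C7, C6 and C8. C2 bears O5 as a carbonyl group and is joined to O9 and C7 in the ring. C7 is a second ring carbonyl carbon, with O10 on it, and is bonded to C2 and C6. C6 bears one hydrogen and is double-bonded to C8. C8 is bonded to O9 and carries a phenyl ring. At the para position of that phenyl ring stands a dioxolane ring, attached through the carbon between its two oxygens; this group lies outside the reacting atoms and is the same on both sides of the arrow.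

Four further bonds change in order as drawn. O9-C8 rises to a double bond, C7-C6 rises to a double bond, C6-C8 drops to a single bond, and C2-O5 rises to a triple bond. O10-C7 is drawn double on both sides. The new organic product is an open chain: C8 now bears the aryl group, O9 as a carbonyl oxygen, and C6, while C7 is the central carbon of a ketene, double-bonded to C6 and O10. C2 and O5 make up the carbon monoxide.

Both barriers are electronic energies in the gas phase, counted from the reactant at its lowest located minimum, on geometries from B3LYP-D3(BJ)/def2-SVP. From M06-2X/def2-TZVP to ωB97M-V/def2-TZVP this step's barrier goes from 29.6 kcal/mol to 28.4 kcal/mol: by -1.2 kcal/mol. Its class, 219 steps computed alike, has a median of -1.0 kcal/mol for that change, with eight of ten from -1.5 kcal/mol to -0.4 kcal/mol: this step lies inside that span. In eight of ten or more of these steps the class's median, added to the barrier at M06-2X/def2-TZVP, gave the barrier at ωB97M-V/def2-TZVP to within 0.6 kcal/mol: on a next step of the class computed alike allow for that much. For this step too the sum came within the allowance: 28.6 kcal/mol, 0.2 kcal/mol from its barrier at ωB97M-V/def2-TZVP.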